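`CCC[C-:1]([C:8](C)=[CH2:3])[N+:4](C)=[CH2:9]>>CCC[C:1]1=[C:8](C)[CH2:3][CH2:9][N:4]1C`

`C[C:8](=[CH2:3])[C-:1](F)[N+:4](C)=[CH2:9]>>C[C:8]1=[C:1](F)[N:4](C)[CH2:9][CH2:3]1`

As drawn, from left to right, either reaction is a 1,5-electrocyclisation of a C-vinyl azomethine ylide.

The frame is the same in the propyl member and the fluoro member: an open chain of five atoms, C3, C8, C1, N4 and C9, with a methylene group at each end. C3 is double-bonded to C8, which carries a methyl group. C1 carries the formal negative charge and sits between C8 and N4. N4 carries a methyl group and the formal positive charge, and it is double-bonded to C9. The two methylene ends join: the C3-C9 bond forms, and it is the one new bond of the step. No bond breaks outright. C8-C3 drops to a single bond, N4-C9 drops to a single bond, and C1-C8 rises to a double bond. The one change between the members stands on C1: a propyl group in the propyl member, a fluorine atom in the fluoro member. This group sits on neither end of the new bond; its carbon, C1, lies two bonds from C3 and two bonds from C9, and it is one end of C1-C8. Each product is a neutral five-membered ring of C1, C8, C3, C9 and N4, with the group still on C1 and the methyl groups still on C8 and N4.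

Both kinds of energy are computed on one set of geometries, optimised at B3LYP-D3(BJ)/def2-SVP, with the harmonic frequencies from there; either member's barrier starts from the reactant at its lowest located minimum; the barriers are given at B3LYP-D3(BJ)/def2-SVP, in the gas phase, all of them; no lower barrier is named where the two lie within 1.0 kcal/mol; for the free energies every molecule counts as an ideal gas at 1 atm and 298.15 K. The propyl member comes to a barrier of 8.8 kcal/mol in electronic energy, the fluoro member to one of 6.9 kcal/mol; the gap is 1.9 kcal/mol, and the lower barrier is the fluoro member's. The propyl member's barrier stands at 8.6 kcal/mol and the fluoro member's at 7.1 kcal/mol in free energy; between the two lies a gap of 1.5 kcal/mol, the fluoro member being the lower. From electronic energy to free energy the propyl member's barrier moves by -0.2 kcal/mol and the fluoro member's by +0.2 kcal/mol; the gap, the fluoro member's barrier less the propyl member's, goes from -1.9 kcal/mol to -1.5 kcal/mol: a move of 0.4 kcal/mol. With 169 pairs of 127 reactions of this class counted, the same change of the kind of energy moves a barrier by 0.3 kcal/mol in the median and a pair's gap by 0.3 kcal/mol, sizes without sign; eight of ten gaps move by 0.5 kcal/mol or less; taken over the 86 pairs whose gap is called in electronic energy: the same order in free energy in 82, the other order in none, too close to call in 4; this pair is among those counted. When a further pair of the class is taken up, the gap in electronic energy stands for the gap in free energy, give or take 0.5 kcal/mol in eight cases of ten; the barriers themselves move no further in this class: 0.3 kcal/mol in the median against 0.3 kcal/mol; none of these numbers says how accurate the harmonic treatment is. This pair's gap moves by 0.4 kcal/mol, within the allowance of 0.5 kcal/mol; the fluoro member has the lower barrier in electronic energy and in free energy alike: the order holds.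

How often such an estimate holds was counted on some computed cases of the class; for further cases it may hold less often.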